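Right, the drawing first: `c1ccc([C:3]([CH:4]=[C:2]=[O:8])=[O:5])cc1.CS[C:10]#[CH:7]>>CS[c:10]1[o:5][c:3](-c2ccccc2)[cH:4][c:2](=[O:8])[cH:7]1`. The step drawn here, read from left to right, is a [4+2] cycloaddition of an alpha-oxoketene with an alkyne to a 4H-pyran-4-one.

I take the alpha-oxoketene `[O:8]=[C:2]=[CH:4][C:3](=[O:5])c1ccccc1` atom by atom. C2 is the ketene carbon. It carries O8 by a double bond and is double-bonded to C4 on its other side. C4 bears one hydrogen and joins C3. C3 is a carbonyl carbon: O5 sits on it, and so does the phenyl ring. The alkyne `[CH:7]#[C:10]SC` reads quickly. C10 carries the methylthio group through sulfur. C7, at the other end, carries a hydrogen. C10-C7 is the triple bond.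

Now I match these atoms to the product `CS[c:10]1[cH:7][c:2](=[O:8])[cH:4][c:3](-c2ccccc2)[o:5]1`. Two bonds form: O5-C10 and C2-C7. The carbonyl oxygen O5 joins the sulfur-bearing carbon C10. The ketene carbon C2 joins the hydrogen-bearing carbon C7. The drawn product holds a six-membered ring with one oxygen in it. The phenyl ring stays on C3, the methylthio group stays on C10, and O8 stays on C2 as the ring carbonyl.

That is all the drawing gives me. The path comes next, and the calculation has to carry it. My yardstick: what follows is electronic energy at B3LYP-D3(BJ)/def2-SVP in the gas phase wherever nothing else is named, with each barrier counted from the complex of the two partners. For the bonds, by bond order is meant the Wiberg bond order in the IAO basis, by charge the IAO charge.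

Where on the path does the transition state lie? The transition state comes at 17% of the stretch of the path in which the bonds change. How high does it stand? The climb comes out as a barrier in electronic energy above the complex of the two partners at B3LYP-D3(BJ)/def2-SVP in the gas phase that comes to 11.9 kcal/mol. Beside that barrier I set a barrier in electronic energy above the complex of the two partners at ωB97M-V/def2-TZVP//B3LYP-D3(BJ)/def2-SVP in the gas phase that comes to 17.6 kcal/mol.

Do the two new bonds change together, or one after the other? Along the path C2-C7 changes before O5-C10. C2-C7 reaches half of its change at 25% of the stretch of the path in which the bonds change, and O5-C10 reaches half of its change at 76% of that stretch. The path runs in two stages through a single transition state, with no minimum between them.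

Now I watch C2-C7 and O5-C10 along the path. 26% into the stretch of the path in which the bonds change, the electronic energy at B3LYP-D3(BJ)/def2-SVP in the gas phase stands at 10.7 kcal/mol above the complex of the two partners; O5-C10 is 2.74 Å long (bond order 0.02), C2-C7 is 1.83 Å long (0.54). I read the same two bonds once more, C2-C7 and O5-C10. 99% into that stretch the energy stands at -34.6 kcal/mol; O5-C10 is 1.48 Å long (bond order 0.96), C2-C7 is 1.48 Å long (1.05).

Mind you, the point at 99% of that stretch is not the path's end: its energy stands 21.8 kcal/mol above the minimum at the product end of the path. For the whole step I record a -56.4 kcal/mol reaction energy in electronic energy between the minima at the two ends of the path at B3LYP-D3(BJ)/def2-SVP in the gas phase.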